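`Oc1ccc(c2C(C(=CC(=O)c21)[C@@H](CC=C(C)C)O[C:2]([C@H:4]1[CH2:3][CH2:1][CH2:7][O:6][CH2:5]1)=O)=O)O`

Look first at the saturated six-membered ring C4-C5-O6-C7-C1-C3, the part that moves in this molecule, with O6 as its only ring heteroatom. Here is the whole structure: `Oc1ccc(c2C(C(=CC(=O)c21)[C@@H](CC=C(C)C)O[C:2]([C@H:4]1[CH2:3][CH2:1][CH2:7][O:6][CH2:5]1)=O)=O)O`. C4 is the ring's one substituted carbon, and it carries the ester carbonyl carbon C2; C5, C7, C1 and C3 are plain methylene groups. What happens here is a tetrahydropyran ring passing out of its chair. Beyond the ester oxygen lies a stereocentre bearing a methylbutenyl chain and a naphthoquinone with hydroxyl groups on its benzene ring, and all of that hangs from C4 through C2. The source of coordinates and energies is the neural network potential OrbMol v2. The drawing leaves several things open, dear colleague. Does the ester on C4 stand axial in the chair at the start? What shapes sit at the two ends of this step? How far does the ring pucker along the way? What does the passage cost, and where does it finish? In the chair, C2 on C4 is axial. The path starts from this chair, which need not be the lower one. From the chair the ring passes to a boat-like form. The ring's puckering amplitude reads 0.56 Å in the transition state, against 0.56 Å in the chair and 0.72 Å in the boat-like form. The potential imitates ωB97M-V with def2-TZVPD. Now for the cost of the passage, with the ring atoms doing the work. Gas-phase electronic energy is meant, measured from the first minimum, where nothing else is named. The ring makes a climb of 9.3 kcal/mol in electronic energy to the saddle point and meets a barrier of 9.3 kcal/mol in free energy at 298 K, Grimme's treatment of low modes. The path was followed from one starting conformer. The step ends 5.6 kcal/mol above its start in electronic energy. The boat-like form faces a return barrier of 3.7 kcal/mol in electronic energy. In free energy at 298 K, the end minus the start is 5.6 kcal/mol. The other chair lies beyond this step and was not calculated.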